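Take the reaction as drawn: `c1([C@H]([CH:5]=[CH2:1])C2=C(O[C@](CCC)(CCc3ccccc3)CC2=O)O)ccccc1.C1CCCCC1[C:7]#[N+:2][O-:4]>>c1c(cccc1)[C@H]([C@@H:5]1[CH2:1][C:7](C2CCCCC2)=[N:2][O:4]1)C1C(C[C@](OC=1O)(CCc1ccccc1)CCC)=O`. On the left sits a substrate with a terminal alkene: C1 is the end methylene carbon, and C5 is the alkene carbon that carries the rest of the molecule. The neighbouring carbon holds a phenyl ring and a six-membered ring with one ring oxygen, a ketone and an enol hydroxyl group. The partner is the cyclohexyl nitrile oxide, with the cyclohexyl ring on C7, then N2, then O4 at the end of the chain. Two bonds form: C1-C7 and C5-O4. C1-C5 falls to a single bond. The product carries a new five-membered ring with one nitrogen and one oxygen in it.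

As drawn, the step is a cycloaddition of a nitrile oxide to a terminal alkene.

The forecaster was given the drawings, the bonds that change, the method and the questions, but no number. The forecaster reasoned that the alkene would react much like a simple terminal olefin. It thought the saturated carbon next to C5 would cut the alkene off from the phenyl ring and the enol ring. The forecaster expected a cost for bending the nitrile oxide and pyramidalising the alkene carbons. The group on C5 should add a further cost. The forecaster reasoned that the large substrate and the cyclohexyl group would gain dispersion contact at the saddle point. The enol hydroxyl group might also interact with the negative charge growing on O4. The forecaster judged that these attractions would count in full in an electronic energy, with no entropy penalty. It concluded that the barrier should come out somewhat below that of a simple olefin. The forecaster expected both forming bonds to be long at the transition state. It expected C1-C7 to be the shorter one and C5-O4 the longer. The forecaster reasoned that the terminal carbon would have the easier approach, and it thought the group at C5 would hold O4 further off.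

Now to the calculation. Gas-phase electronic energy is meant, measured from the isolated molecules. A neural network potential named OrbMol v2 provided both energies and geometries. The potential mimics ωB97M-V/def2-TZVPD. A small network trained on like steps at the potential's target DFT level corrected geometries and energies alike.

For this step the calculation finds a 12.1 kcal/mol barrier. The blind guess of 10.5 kcal/mol for the barrier ended up 1.6 kcal/mol too low. The reaction itself comes with an energy change of -51.3 kcal/mol between the separate, relaxed molecules of the two sides. A single initial conformer underlies the barrier.

GFN2-xTB supplied the Wiberg bond orders and the charges. How far have the bonds changed? Among the forming bonds, the optimised structure has C1-C7 with a bond order of 0.27 at the transition state and C5-O4 with a bond order of 0.19. Bonds that give up order include C1-C5 with a bond order of 1.68, C7-N2 with a bond order of 2.10 and N2-O4 with a bond order of 1.35.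

For comparison, the product carries C1-C7 measuring 1.51 Å at the path's end and a C5-O4 distance of 1.44 Å at the end of the path. The new carbon-carbon bond comes out as a C1-C7 distance of 2.16 Å at the transition state. The forecast of 2.25 Å for C1-C7 was 0.09 Å too long. For the carbon-oxygen bond, the same structure has C5-O4 of length 2.29 Å at the transition state. The forecast of 2.40 Å for C5-O4 turned out 0.11 Å too long.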